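The bonds to make and break are labelled in `O=[C:2]1[CH2:4][C@@:3](c2c(F)c(F)c(F)c(F)c2F)(C(F)(F)F)[O:8]1>>O=[C:2]=[O:8].Fc1c(F)c(F)c([C:3](C(F)(F)F)=[CH2:4])c(F)c1F`: C4-C2 and C3-O8 break, while C4-C3 and O8-C2 each rise to a double bond. As drawn, from left to right, this step is a loss of carbon dioxide from a beta-lactone ([2+2] cycloreversion to an alkene). On the left stands one molecule, `O=[C:2]1[CH2:4][C@@:3](c2c(F)c(F)c(F)c(F)c2F)(C(F)(F)F)[O:8]1`, with a four-membered ring of three carbons and one oxygen. C2 is a carbonyl carbon, and O8 is the ring oxygen that ties it to C3. C3 is a stereocentre carrying a pentafluorophenyl ring and a trifluoromethyl group. C4 is a plain methylene, the one ring atom with hydrogens on it. The two breaking bonds lie opposite each other in the ring, so it opens into two fragments, C2 with O8 and C3 with C4. No reagent appears on either side of the arrow, and no atom pair that was apart on the left is joined on the right. On the right stand two molecules. One is carbon dioxide, `O=[C:2]=[O:8]`, made of C2, O8 and the old carbonyl oxygen; C2 there has two double bonds to oxygen and no carbon partner. The other is the alkene `[CH2:4]=[C:3](c1c(F)c(F)c(F)c(F)c1F)C(F)(F)F`, in which C4 is now a terminal methylene end and C3 is the alkene carbon with the two fluorinated groups. The stereocentre at C3 is gone, and with two hydrogens on C4 this alkene has one form to draw. The two reaction energies told here are taken between the separate, relaxed molecules of the two sides, as the product side's energy less the reactant side's; the level is B3LYP-D3(BJ)/def2-SVP in the gas phase, for geometries and harmonic frequencies too; in this class one molecule becomes two. This step has an electronic reaction energy of -10.7 kcal/mol; with zero-point energy it stands at -13.1 kcal/mol: a correction of -2.4 kcal/mol. Zero-point energy is what vibrations hold even at absolute zero; two molecules made from one have fewer vibrations together than the one had. Over 8,144 computed steps of every class in which one molecule becomes two (up to 24 non-hydrogen atoms), the middle one of the corrections is -3.8 kcal/mol; four in five stay between -5.0 kcal/mol and -2.4 kcal/mol; a step of an unknown class can go by this: take 3.8 kcal/mol off its electronic reaction energy, give or take 1.4 kcal/mol. Within the class, over 172 counted steps, the correction has its median at -2.6 kcal/mol; -3.2 kcal/mol to -2.3 kcal/mol holds four of five; the step told here stands inside that range. To estimate the reaction energy with zero-point energy of a further step of this class, take 2.6 kcal/mol off its electronic reaction energy and allow 0.6 kcal/mol, that range's farthest reach from its median; such a margin covers the correction alone and says nothing of how accurate either reaction energy is. Worked on this step, the rule by the count of molecules gives -14.5 kcal/mol; computed: -13.1 kcal/mol; 1.4 kcal/mol apart, inside the count's margin of 1.4 kcal/mol. With the class's median instead, -10.7 kcal/mol less 2.6 kcal/mol makes -13.3 kcal/mol, 0.2 kcal/mol away from the computed -13.1 kcal/mol, inside the class's margin of 0.6 kcal/mol; the nearer estimate is the class's.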